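`O=[C:3]=[CH:5]Br.FC(F)[CH:7]=[O:4]>>O=[C:3]1[C@H:5](Br)[C@@H:7](C(F)F)[O:4]1`

`O=[C:3]=[CH:5]Br.Clc1ccccc1[CH:7]=[O:4]>>O=[C:3]1[C@H:5](Br)[C@@H:7](c2ccccc2Cl)[O:4]1`

Each of the two reactions drawn here, read from left to right, is a [2+2] cycloaddition of a ketene with a carbonyl compound to a beta-lactone.

What stays the same in both the difluoromethyl member and the 2-chlorophenyl member: the ketene, bromoketene, with its central carbon C3 double-bonded to the carbonyl oxygen and to C5, and C5 carrying the bromine and one hydrogen. The other partner is an aldehyde in each case, with C7 as the carbonyl carbon and O4 as its oxygen. Two bonds form, the same two in both members: C5-C7 and C3-O4. Nothing is drawn as breaking outright. C5-C3 drops to a single bond, and C7-O4 drops to a single bond. The one changed group sits directly on C7, an atom that takes on a new bond. In the difluoromethyl member the aldehyde is difluoroacetaldehyde: C7 bears a carbon with two fluorines and one hydrogen. In the 2-chlorophenyl member C7 bears a benzene ring, with chlorine on the ring carbon next to the one attached to C7. Each product is a four-membered ring of three carbons and one oxygen, a beta-lactone. Its ring runs C3, C5, C7, O4, with the carbonyl oxygen kept on C3, bromine on C5 and the changed group on C7.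

Both kinds of energy are asked on one set of geometries, optimised at B3LYP-D3(BJ)/def2-SVP, with the harmonic frequencies from there; a gap is called only where it is larger than 1.0 kcal/mol; a barrier means, for both members, the height above the separated molecules; every barrier below is computed at B3LYP-D3(BJ)/def2-SVP in the gas phase; 298.15 K and 1 atm, ideal gas, are the conditions of the free energies; from two separated molecules a barrier in free energy also counts the free motion that is lost when the two move as one at the saddle point, which the electronic energy leaves out.

The difluoromethyl member's barrier stands at 13.2 kcal/mol and the 2-chlorophenyl member's at 10.1 kcal/mol in electronic energy; between the two lies a gap of 3.1 kcal/mol, the 2-chlorophenyl member being the lower.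

In free energy one finds a barrier of 27.5 kcal/mol for the difluoromethyl member and of 23.9 kcal/mol for the 2-chlorophenyl member; the gap is 3.6 kcal/mol, and the lower barrier is the 2-chlorophenyl member's.

With the change of the kind of energy the difluoromethyl member's barrier moves by +14.3 kcal/mol and the 2-chlorophenyl member's by +13.8 kcal/mol; the gap between the two, counted as the 2-chlorophenyl member's barrier less the difluoromethyl member's, changes from -3.1 kcal/mol to -3.6 kcal/mol, by 0.5 kcal/mol.

For the 461 pairs counted in this class, which 357 reactions make up, by size, the median move is 14.1 kcal/mol for a barrier and 0.3 kcal/mol for a gap, and eight gaps of ten move by 0.8 kcal/mol or less; where the gap is called in electronic energy, in 338 pairs, the order holds in free energy in 325, turns in none and is too close to call in 13; this pair is one of those counted.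

For a further pair of this class, what the gap is in electronic energy serves as the estimate in free energy, and 0.8 kcal/mol is what eight of ten keep within; a single barrier is another matter: its median move, 14.1 kcal/mol, is at least twice the gap's, 0.3 kcal/mol; what is counted is how the change of the kind of energy carries through a pair, not the error of the harmonic treatment.

Here the gap moves by 0.5 kcal/mol and so lies within the 0.8 kcal/mol that eight of ten keep; the order of the two holds, with the 2-chlorophenyl member the lower in electronic energy as in free energy.

How often such an estimate holds was counted on some computed cases of the class; for further cases it may hold less often.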